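Two bonds have to break in `Fc1cc(F)cc([C:7]2=[C:3](Cl)[C:5](=[O:4])[C:10](=[O:6])[O:2]2)c1>>[O+:6]#[C-:10].Fc1cc(F)cc([C:7](=[O:2])[C:3](Cl)=[C:5]=[O:4])c1`: O2-C10 and C10-C5, and no bond forms between atoms that were unconnected in the reactant. As drawn, from left to right, this step is a loss of carbon monoxide from a furan-2,3-dione to an alpha-oxoketene. The reactant `[O:6]=[C:10]1[O:2][C:7](c2cc(F)cc(F)c2)=[C:3](Cl)[C:5]1=[O:4]` is a five-membered ring of four carbon atoms and one oxygen atom, closed in the order O2, C7, C3, C5, C10. C7 and C3 are joined by the carbon-carbon double bond of the ring. C7 bears O2 and the aryl group, a phenyl ring with two fluorine atoms, each meta to the point of attachment. C3 bears a chlorine atom. C5 bears O4 as a ketone carbonyl outside the ring. C10 bears O6 as a second carbonyl outside the ring and stands between C5 and the ring oxygen O2. Both breaking bonds end at C10, the one ring atom that leaves, and O6 leaves with it. These two atoms depart as `[C-:10]#[O+:6]`, in which C10-O6 rises to a triple bond. The ring is gone in the other product, the open chain `[O:4]=[C:5]=[C:3](Cl)[C:7](=[O:2])c1cc(F)cc(F)c1`. In it, O2-C7 rises to a double bond, which gives a ketone carbonyl at C7, and C3-C7 drops to a single bond. C5-C3 rises to a double bond, and C5 now has two neighbours, C3 and O4, with C5-O4 drawn double on both sides of the arrow. C3 keeps its chlorine atom. The geometries come from B3LYP-D3(BJ)/def2-SVP; the barriers, electronic energies in the gas phase, count from the reactant at its lowest located minimum. This step's barrier is 34.0 kcal/mol at M06-2X/def2-TZVP and 32.3 kcal/mol at ωB97M-V/def2-TZVP: it moves by -1.7 kcal/mol. That move has a median of -1.0 kcal/mol in its class (219 steps computed alike) and runs from -1.5 kcal/mol to -0.4 kcal/mol in eight of ten: this step lies under the lower end of that span. The barrier at M06-2X/def2-TZVP with the class's median added came within 0.6 kcal/mol of the barrier at ωB97M-V/def2-TZVP in eight of ten or more of these steps: allow for as much on a next step of the class. This step's own sum, 33.0 kcal/mol, misses its barrier at ωB97M-V/def2-TZVP by 0.7 kcal/mol: more than the allowance.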